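What sits on the reacting atoms? In the reactant `C=[C:8]=[C:9]([C-:1]=[NH2+:4])[CH2:2]C`, C9 is one end of a chain of two cumulated double bonds. It carries the methylene carbon C2 of an ethyl group and the carbon C1. C1 is drawn with a negative formal charge and a double bond to N4, which bears two hydrogens and a positive formal charge. C8 is the middle carbon of the cumulated unit, with a terminal methylene group on its other side.

Which bonds have to change? In the product `C=[C:8]([C:9]#[C:1][NH2:4])[CH2:2]C` the ethyl group stands on C8. So C2-C8 forms and C2-C9 breaks. The bond N4-C1 drops to a single bond, and C8-C9 drops to a single bond as well. The formal charges are gone in the product, and C1 and C9 are drawn with a triple bond between them. The atoms C2, C8 and C9 make a ring of three atoms at the saddle point.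

What would one expect from the drawings alone? The forecaster reasoned that the lone pair on C1 pushes into its bond to C9 and expels the ethyl group. It reasoned that a charge-separated reactant giving a neutral product should release much energy. The forecaster inferred an early saddle point from that release. The old bond was expected to be stretched only moderately, and the new bond was expected to be still long. The forecaster concluded that the breaking should therefore be further advanced than the making. For the barrier, the forecaster argued that an alkyl shift without a strongly cationic acceptor should cost something real yet stay low.

How long are the two bonds at the saddle point? The calculation gives C2-C8 at 1.98 Å and C2-C9 at 1.84 Å at the transition state. For the new bond, the forecast of 2.20 Å for C2-C8 came out 0.22 Å too long. For the old bond, the forecast of 1.95 Å for C2-C9 came out 0.11 Å too long, which counts as a hit.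

How far has each bond come? A word on the measures: bond orders are Wiberg bond orders in the IAO basis and charges are IAO charges, at B3LYP-D3(BJ)/def2-SVP on the data set's geometries. On the shares the calculation gives, C2-C8 has made 42% of its change in bond order at the transition state, and C2-C9 has made 49% of its change in bond order. The blind forecast that C2-C9 would be further along than C2-C8 at the transition state has the numbers leaning in its favour: they put C2-C9 ahead, though not by enough on every measure for a firm call.

Where does the saddle point stand between the two sides? By the calculation, the two forming and breaking bonds have made 46% of their change in bond order on average at the transition state, and this is a central transition state. In the skeleton beside the migrating carbon, the calculation finds a C9-C1 bond order of 1.60 at the transition state and a C8-C9 bond order of 1.52.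

How high is the barrier? The convention for the energies: the level is B3LYP-D3/TZVP in the gas phase and the energies are given in electronic energy, unless something else is named; a barrier is counted from the reactant as the data set optimised it on its own. The energies are the RGD1 data set's own, at B3LYP-D3/TZVP; the set assigned the saddle point to this reaction with a trained classifier and reports no path followed from it at a DFT level; bond orders and charges are ours, at B3LYP-D3(BJ)/def2-SVP on the data set's geometries. The calculation gives a barrier of 48.4 kcal/mol in electronic energy at B3LYP-D3/TZVP in the gas phase (above the reactant as the data set optimised it on its own). On that number, the blind forecast of 18.0 kcal/mol for the barrier in electronic energy at B3LYP-D3/TZVP in the gas phase (above the reactant as the data set optimised it on its own) came out 30.4 kcal/mol too low.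

How do the two sides compare? The calculation gives a reaction energy of -24.7 kcal/mol in electronic energy at B3LYP-D3/TZVP in the gas phase (between the molecules of the two sides, each as the data set optimised it on its own). For the way back the calculation gives a 73.1 kcal/mol reverse barrier in electronic energy at B3LYP-D3/TZVP in the gas phase (above the product as the data set optimised it on its own).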